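Notes to self on `CCOC(=O)[C@H:3]([C:4]#[CH:7])[O:8][CH:5]=[CH2:6]>>CCOC(=O)[CH:3]=[C:4]=[CH:7][CH2:6][CH:5]=[O:8]`. Start with what sits where in the reactant `CCOC(=O)[C@H:3]([C:4]#[CH:7])[O:8][CH:5]=[CH2:6]`. C3 is the busy carbon: it bears the ethyl ester group, the alkyne carbon C4 and the ether oxygen O8, plus one hydrogen. C4 is triply bonded to the terminal carbon C7. On the other side of O8 hangs a vinyl group, C5 doubly bonded to the methylene end C6. Counting round, C3, C4, C7, C6, C5 and O8 make a chain of six atoms whose two ends, C6 and C7, are not yet joined.

In the product `CCOC(=O)[CH:3]=[C:4]=[CH:7][CH2:6][CH:5]=[O:8]` the chain has been rewired. C6-C7 forms. O8-C3 breaks. C5-O8 rises to a double bond, giving an aldehyde, and C6-C5 drops to a single bond. C3-C4 rises to a double bond, and C4-C7 goes down from triple to double, so C3, C4 and C7 end up as an allene next to the ester. At the transition state the reacting atoms form a ring of six atoms, with the ester carbonyl group s-cis to the forming C3-C4 double bond.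

What would one guess from the drawings alone? The forecaster reasoned that a shift of this kind should pass over one saddle with no intermediate. It reasoned that the ester on C3 should stabilise whatever character builds up there as the oxygen departs, so it expected O8-C3 to change before C6-C7. The forecaster thought that the new carbonyl at C5 should make the step favourable overall, so it expected an early transition state. For the barrier, the forecaster argued that an alkyne terminus should be a poorer partner than an alkene one, and that the ester should offset part of this.

Now the calculation. Conventions once: energies are given in electronic energy at B3LYP-D3(BJ)/def2-SVP in the gas phase, unless something else is named, and a barrier is counted from the minimum at the reactant end of the path; charges are IAO charges and bond orders are Wiberg bond orders in the IAO basis.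

Near the start of the stretch, look at the gap across the open ends and at the ether bond: at 3% of the stretch of the path in which the bonds change the electronic energy at B3LYP-D3(BJ)/def2-SVP in the gas phase is 15.3 kcal/mol above the minimum at the reactant end of the path, with C6-C7 at 2.71 Å (bond order 0.04), O8-C3 at 1.47 Å (0.87).

Next question: where does the top sit? In the calculation the transition state comes at 39% of the stretch of the path in which the bonds change. At that spot the same two bonds are the ones to watch: at 39% of the stretch of the path in which the bonds change the electronic energy at B3LYP-D3(BJ)/def2-SVP in the gas phase is 25.3 kcal/mol above the minimum at the reactant end of the path, with C6-C7 at 2.30 Å (bond order 0.28), O8-C3 at 1.80 Å (0.52). On the position of the saddle, the blind forecast that the transition state would be early holds: judged by how far the bond changes have come, the transition state is early.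

How high is it? Along this path the molecule faces a barrier in electronic energy above the minimum at the reactant end of the path at B3LYP-D3(BJ)/def2-SVP in the gas phase that comes to 25.3 kcal/mol. A single-point recomputation on the same geometry yields a barrier in electronic energy above the minimum at the reactant end of the path at ωB97M-V/def2-TZVP//B3LYP-D3(BJ)/def2-SVP in the gas phase that comes to 30.2 kcal/mol. Set against the path's own value, the blind forecast of 30.0 kcal/mol for the barrier in electronic energy above the minimum at the reactant end of the path at B3LYP-D3(BJ)/def2-SVP in the gas phase lies 4.7 kcal/mol over the calculated value.

For the timing of the two bonds I keep the midpoints: O8-C3 reaches half of its change at 42% of the stretch of the path in which the bonds change, and C6-C7 reaches half of its change at 55% of that stretch. The blind forecast that O8-C3 would change before C6-C7 along the path has the numbers leaning in its favour: they put O8-C3 ahead, though not by enough on every measure for a firm call.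

Last stop is the product end, where the thing to check is whether the new carbon-carbon link is in place and the oxygen has left C3: at 98% of the stretch of the path in which the bonds change the electronic energy at B3LYP-D3(BJ)/def2-SVP in the gas phase is 11.9 kcal/mol below the minimum at the reactant end of the path, with C6-C7 at 1.57 Å (bond order 0.93), O8-C3 at 2.37 Å (0.04).

As for the number of stages, the blind forecast that the path would run in one stage holds: the path runs in one stage.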